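The forecaster could see the structures of both molecules and the bonds that change, and it could see no number of the calculation: no length, no bond order, no energy. The reaction as drawn is `COCc1cccc([C:9]#[N+:3][S-:1])c1.Br[C:6]#[CH:4]>>COCc1cccc(-[c:9]2[n:3][s:1][c:6](Br)[cH:4]2)c1`. As drawn, from left to right, this step is a 1,3-dipolar cycloaddition of a nitrile sulfide to an alkyne. Partner A is `COCc1cccc([C:9]#[N+:3][S-:1])c1`, which bears S1, N3 and C9, and partner B is `[CH:4]#[C:6]Br`, which bears C4 and C6. In partner A, a benzene ring carries a methoxymethyl group meta to C9. C9 is triple-bonded to N3, which bears the formal positive charge, and S1 at the end of the chain bears the formal negative charge. In partner B, a triple bond joins C6, which carries the bromine, to C4, which carries the only hydrogen. Two bonds must form, C9-C4 and S1-C6, so the aryl-bearing carbon ends up joined to the hydrogen-bearing carbon and the sulfur ends up joined to the bromine-bearing carbon. The product holds a five-membered ring with sulfur and nitrogen next to each other, the bromine on the carbon next to sulfur and the aryl group on the carbon next to nitrogen.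

The forecaster expected a strongly exothermic step, since the product would be an aromatic heterocycle. The forecaster concluded that the transition state should be early and that both forming bonds should still be long. The forecaster reasoned that a carbon-carbon bond is short and that sulfur has a large covalent radius. C9-C4 should therefore be clearly shorter at the saddle point than S1-C6, and S1-C6 should still be quite extended. The forecaster guessed a separate distance for each of the two. The forecaster assumed that a nitrile sulfide is a reactive, high-energy partner with a small frontier gap. The forecaster judged the methoxymethylphenyl group to be electronically mild. The forecaster inferred a figure for the barrier from these two judgements.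

The saddle point of the calculation carries a single imaginary frequency of 379i cm-1. In that motion, of the stretching of the two forming bonds in the imaginary mode, C9-C4 makes up 68%. How long are the forming bonds at this point? The optimised structure has C9-C4 at 2.33 Å at the transition state; the forecast of 2.25 Å for C9-C4 was 0.08 Å too short, which counts as a hit. The contact at the sulfur end stands with S1-C6 at 2.76 Å; the forecast of 2.55 Å for S1-C6 was 0.21 Å too short. For scale, the ring of the product has C9-C4 at 1.44 Å at the product end of the path and S1-C6 at 1.73 Å.

Distances alone leave open how much bonding has developed. The bond orders are of Wiberg's kind, in the IAO basis and the charges are IAO charges, at B3LYP-D3(BJ)/def2-SVP. The optimised saddle point has a C9-C4 bond order of 0.22 at the transition state and an S1-C6 bond order of 0.20. C9-C4 has covered 18% of the way to its product bond order, and S1-C6 has covered 17% of the way to its product bond order. The two forming bonds have made 17% of their change in bond order on average. The blind forecast that the transition state would be early holds: the saddle point is early. As for the balance of the two forming bonds, at the transition state, C9-C4 and S1-C6 are about equally far along, and the structure has a synchronicity of 0.98 at the transition state. Along the path the bonds change in one stage. The bonds of the two reactants that lie inside the new ring appear in the same structure, which has a C9-N3 bond order of 2.17 at the transition state and a C4-C6 bond order of 2.61.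

Next come the charges. Partner A has given up 0.08 e of charge at the transition state, and partner B has taken up 0.08 e of charge at the transition state. On the sulfur of partner A, the calculation shows a charge of -0.10 e on S1 at the reactant end of the path and a charge of 0.05 e on S1 at the transition state. C9 carries a charge of 0.12 e on C9 at the reactant end of the path and a charge of 0.12 e on C9 at the transition state.

What remains is the energy of the step. The level is ωB97M-V/def2-TZVP//B3LYP-D3(BJ)/def2-SVP in the gas phase and the energies are given in electronic energy, unless something else is named; a barrier is counted from the separated molecules. Reshaping the two molecules for the saddle point has a price for each, and the electronic distortion energy of partner A at B3LYP-D3(BJ)/def2-SVP in the gas phase, 11.5 kcal/mol, is larger than that of partner B, 8.7 kcal/mol. The 11.5 kcal/mol of electronic energy to distort partner A, the 8.7 kcal/mol of electronic energy to distort partner B and the electronic interaction energy of -12.3 kcal/mol between them add up to the barrier of 7.9 kcal/mol in electronic energy above the separated molecules at B3LYP-D3(BJ)/def2-SVP in the gas phase. Across the whole step, the calculation places a reaction energy of -90.6 kcal/mol in electronic energy between the separate, relaxed molecules of the two sides at ωB97M-V/def2-TZVP//B3LYP-D3(BJ)/def2-SVP in the gas phase. The climb to the saddle point comes out as a barrier of 11.9 kcal/mol in electronic energy above the separated molecules at ωB97M-V/def2-TZVP//B3LYP-D3(BJ)/def2-SVP in the gas phase; the blind forecast of 13.0 kcal/mol for the barrier in electronic energy above the separated molecules at ωB97M-V/def2-TZVP//B3LYP-D3(BJ)/def2-SVP in the gas phase was 1.1 kcal/mol too high, which counts as a hit.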